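Bonds to make and break in `COc1cccc(-c2cc(C)[n:9][c:1]([N:4]=[N+:5]=[N-:6])c2)c1>>COc1cccc(-c2cc(C)[n:9]3[c:1](c2)[n:4][n:5][n:6]3)c1`: N9-N6 has to be made, and the drawing has no bond to break. The step drawn here, read from left to right, is an azide-tetrazole ring closure. Reactant first: a pyridine with N9 as its ring nitrogen. C1, next to N9, carries the azide chain, with N4 attached to C1, a formal plus charge on the central N5 and a formal minus charge on the terminal N6. The other carbon next to N9 carries a methyl group. The ring carbon opposite N9 carries a phenyl ring, and that phenyl ring has a methoxy group meta to the bond joining the two rings. Note to self: N9 and N6 belong to one molecule, with C1, N4 and N5 as the path between them, and this step has one reactant and one product. At the start N9 has two neighbours, C1 and the methyl-bearing carbon, while N6 has N5 alone. C1-N4, drawn single in the azide, gains double-bond character. The product has one new ring of five atoms, N9, N6, N5, N4 and C1, and this ring shares N9 and C1 with the pyridine ring. N9 now bears three ring bonds, to C1, to the methyl-bearing carbon and to N6, and N6 now sits between N5 and N9. The formal charges of the azide are gone from the drawing. Electronic energies in the gas phase, barriers from the reactant at its lowest located minimum; both levels on geometries from B3LYP-D3(BJ)/def2-SVP. Between M06-2X/def2-TZVP and ωB97M-V/def2-TZVP this step's barrier moves by -3.5 kcal/mol: from 22.9 kcal/mol to 19.4 kcal/mol. In its class the 430 steps computed alike have a median move of -3.4 kcal/mol; eight of ten are found in the span from -3.6 kcal/mol to -2.9 kcal/mol: this step lies inside that span. What carries over to a next step computed alike is the barrier at M06-2X/def2-TZVP plus the class's median, with an allowance of 0.5 kcal/mol, as an estimate of the barrier at ωB97M-V/def2-TZVP: among the steps counted the allowance covered eight of ten or more. With nothing added this step's barriers at M06-2X/def2-TZVP and at ωB97M-V/def2-TZVP lie 3.5 kcal/mol apart; adding the median gives 19.5 kcal/mol and leaves 0.1 kcal/mol: within the allowance. The 430 steps counted do not include this step.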